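`C/[N:2]=[N+:4](\C)[N-:7]C(=O)C(F)(F)F.[CH:5]#[CH:8]>>C[N:2]1[N:4](C)[N:7](C(=O)C(F)(F)F)[CH:8]=[CH:5]1`

`C/[N:2]=[N+:4](\C)[N-:7]c1cc(F)cc(F)c1.[CH:5]#[CH:8]>>C[N:2]1[N:4](C)[N:7](c2cc(F)cc(F)c2)[CH:8]=[CH:5]1`

Each of the two reactions drawn here, read from left to right, is a 1,3-dipolar cycloaddition of an azimine to an alkyne.

One change separates the two structures: the group on N7. The trifluoroacetyl member has a trifluoroacetyl group there, so N7 is bonded to a carbonyl carbon that carries a trifluoromethyl group. The 3,5-difluorophenyl member has a benzene ring there instead, attached to N7 through one ring carbon, with fluorine on both positions meta to that carbon.

The rest is common to both members. The azimine is an open chain of three nitrogens. N2 carries a methyl group and is double-bonded to N4. N4 carries another methyl group and the formal positive charge. N7, at the far end of the chain, carries the formal negative charge. The partner is ethyne, with C5 and C8 joined by a triple bond and one hydrogen on each carbon.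

Two bonds form in each member: N2-C5 and N7-C8. No atom pair comes apart. N2-N4 drops to a single bond, and C5-C8 ends up as a double bond. N7 is one end of a new bond. The changed group sits on this reacting atom.

Each product is a neutral five-membered ring of three nitrogens and two carbons, running N2, N4, N7, C8, C5 and back to N2. It keeps both methyl groups, on N2 and N4, and the varied group on N7.

Both members' barriers are counted from the separated molecules; the barriers are given at B3LYP-D3(BJ)/def2-SVP, in the gas phase, all of them; both kinds of energy are computed on one set of geometries, optimised at B3LYP-D3(BJ)/def2-SVP, with the harmonic frequencies from there; two barriers that lie 1.0 kcal/mol or less apart count as too close to call; the zero-point-corrected energy is the electronic energy plus the zero-point energy of the harmonic vibrations.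

The barriers in electronic energy are 6.5 kcal/mol for the trifluoroacetyl member and 12.5 kcal/mol for the 3,5-difluorophenyl member, a gap of 6.0 kcal/mol with the trifluoroacetyl member as the lower.

The trifluoroacetyl member's barrier stands at 7.7 kcal/mol and the 3,5-difluorophenyl member's at 13.4 kcal/mol in the zero-point-corrected energy; the trifluoroacetyl member's is the lower by 5.7 kcal/mol.

The trifluoroacetyl member's barrier moves by +1.2 kcal/mol from electronic energy to the zero-point-corrected energy, the 3,5-difluorophenyl member's by +0.9 kcal/mol; with its sign, as the 3,5-difluorophenyl member's barrier less the trifluoroacetyl member's, the gap reads +6.0 kcal/mol and then +5.7 kcal/mol: a move of 0.3 kcal/mol.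

Over 532 counted pairs, made of 359 reactions of this class, a single barrier moves by a median of 0.9 kcal/mol, the gap of a pair by a median of 0.2 kcal/mol, signs left aside; eight of ten gaps stay within 0.3 kcal/mol; counted over the 355 pairs whose gap is called in electronic energy: the same order in the zero-point-corrected energy in 342, the other order in none, too close to call in 13; this pair is among those counted.

If a further pair of this class is in question, the gap in the zero-point-corrected energy is usually found within 0.3 kcal/mol of the gap in electronic energy; a single barrier is another matter: its median move, 0.9 kcal/mol, is at least twice the gap's, 0.2 kcal/mol; the 0.3 kcal/mol comes from the spread of the gaps' moves and says nothing of the error of the harmonic treatment.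

This pair's own move of the gap, 0.3 kcal/mol, lies within the 0.3 kcal/mol that covers eight cases of ten; and the order stands: the lower barrier is the trifluoroacetyl member's in electronic energy and in the zero-point-corrected energy.

How often such an estimate holds was counted on some computed cases of the class; for further cases it may hold less often.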